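Trust the drawing and nothing else for now. The step as drawn is `C/[N+:9]([O-:8])=[CH:7]/c1ccccc1Cl.C[C:6]#[C:4]C=O>>C[N:9]1[O:8][C:6](C)=[C:4](C=O)[C@@H:7]1c1ccccc1Cl`. In `C/[N+:9]([O-:8])=[CH:7]/c1ccccc1Cl` C7 carries one hydrogen and a benzene ring with a chlorine atom ortho to the point of attachment, and a double bond joins C7 to N9. N9 carries a methyl group and O8, and the formal charges sit as plus on N9 and minus on O8. In `C[C:6]#[C:4]C=O` a triple bond joins C6 to C4; C6 carries a methyl group and C4 a formyl group. So the two carbons of the triple bond bear different groups, and O8 and C7 are the two ends of the chain O8, N9, C7. The product `C[C:6]1=[C:4](C=O)[C@H:7](c2ccccc2Cl)[N:9](C)[O:8]1` puts O8 on C6, the carbon with the methyl group, and C7 on C4, the carbon with the formyl group. The step drawn here, read from left to right, is a 1,3-dipolar cycloaddition of a nitrone to an alkyne.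

Read the ring in the product: N9, O8, C6, C4 and C7 make five atoms. Two bonds form, C7-C4 and O8-C6. C7-N9 drops to a single bond, and C4-C6 drops to a double bond. The drawing stops there: it carries no energy and no distance. What it leaves open is where the atoms stand along the path and what the climb costs.

The setting, unless another is named: electronic energy, B3LYP-D3(BJ)/def2-SVP, the gas phase, with a barrier measured from the complex of the two partners. By bond order is meant the Wiberg bond order in the IAO basis.

Where do C7, C4, O8 and C6 stand near the start of the stretch, and at what energy? In the calculation, once 2% of the stretch of the path in which the bonds change lies behind, the electronic energy at B3LYP-D3(BJ)/def2-SVP in the gas phase has come to 9.7 kcal/mol above the complex of the two partners; C7-C4 measures 2.76 Å (bond order 0.04), O8-C6 measures 2.40 Å (0.08).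

Where does the transition state lie? On the computed path, the transition state lies at 33% of the stretch of the path in which the bonds change.

And how far have the bond changes come there? Judged by how far the bond changes have come at the transition state, 32% on average (under 40% early, over 60% late), the transition state is early; the per cent of the stretch says where it lies on the way, which is another measure.

How high does the calculation put that saddle point? The climb comes out as a 19.0 kcal/mol barrier above the complex of the two partners, in electronic energy at B3LYP-D3(BJ)/def2-SVP in the gas phase, and beside it stands an 18.9 kcal/mol barrier above the complex of the two partners, in electronic energy at ωB97M-V/def2-TZVP//B3LYP-D3(BJ)/def2-SVP in the gas phase. Along the path the bonds change in one stage.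

What do C7-C4 and O8-C6 measure at a point beyond the transition state? Once 51% of the stretch of the path in which the bonds change lies behind, the electronic energy at B3LYP-D3(BJ)/def2-SVP in the gas phase has come to 8.3 kcal/mol above the complex of the two partners; C7-C4 measures 2.05 Å (bond order 0.58), O8-C6 measures 1.59 Å (0.80).

The point at 51% of that stretch is not the path's end: its energy stands 47.4 kcal/mol above the minimum at the product end of the path. The calculation gives a reaction energy that comes to -39.1 kcal/mol between the minima at the two ends of the path, in electronic energy at B3LYP-D3(BJ)/def2-SVP in the gas phase.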